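Look at the two molecules as drawn before you think about any energy. In `N[C:6](=O)[OH:1]`, C6 is a carbonyl carbon that carries an amino group and the hydroxyl oxygen O1. In `C[CH:2]=[CH2:4]`, C2 bears a methyl group and is doubly bonded to the methylene end C4. Now read the product, `C[CH:2]([OH:1])[CH2:4][C:6](N)=O`. What has happened? The hydroxyl oxygen O1 sits on C2, and the amide carbon C6 sits on C4.

So you can list the changes yourself. C4-C6 forms. C2-O1 forms. C6-O1 breaks. C2-C4 drops to a single bond. The hydroxyl group and the amide carbon part from one another and add across the alkene.

Which atoms take part at the saddle point? O1, C2, C4 and C6, and there the reacting atoms form a ring of four atoms. The saddle point and the minima on both sides were optimised at B3LYP-D3(BJ)/def2-SVP; all further levels are single points on those geometries.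

How high is the climb into such a ring, and how far does the number depend on the level that you name with it? You need a convention for that: energies are given in electronic energy at B3LYP-D3(BJ)/def2-SVP in the gas phase, unless something else is named, and a barrier is counted from the separated molecules.

For the geometry's own level the calculation gives a barrier of 58.7 kcal/mol in electronic energy above the separated molecules at B3LYP-D3(BJ)/def2-SVP in the gas phase.

Start the tour with the level whose name is nearest. There you find a barrier of 63.9 kcal/mol in electronic energy above the separated molecules at B3LYP/def2-SVP//B3LYP-D3(BJ)/def2-SVP in the gas phase. As for the shift, set against B3LYP-D3(BJ)/def2-SVP, B3LYP/def2-SVP//B3LYP-D3(BJ)/def2-SVP raises the barrier, counted from the separated molecules, by 5.3 kcal/mol, both in electronic energy in the gas phase.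

What about the two levels with the other basis set? One of them yields a barrier of 64.3 kcal/mol in electronic energy above the separated molecules at M06-2X/def2-TZVP//B3LYP-D3(BJ)/def2-SVP in the gas phase. In terms of the shift, set against B3LYP-D3(BJ)/def2-SVP, M06-2X/def2-TZVP//B3LYP-D3(BJ)/def2-SVP raises the barrier, counted from the separated molecules, by 5.6 kcal/mol, both in electronic energy in the gas phase.

The remaining level comes out with a barrier of 61.5 kcal/mol in electronic energy above the separated molecules at ωB97M-V/def2-TZVP//B3LYP-D3(BJ)/def2-SVP in the gas phase. Here, set against B3LYP-D3(BJ)/def2-SVP, ωB97M-V/def2-TZVP//B3LYP-D3(BJ)/def2-SVP raises the barrier, counted from the separated molecules, by 2.8 kcal/mol, both in electronic energy in the gas phase.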